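A: Which bonds change in this step? Here it is: `[CuH:4]<-1(<-[CH:1](Cn2cnc3c2cc(cc3Br)S(c2cc(/C(N)=N/[H])sc2SC)(=O)=O)=[CH2:3]1)(<-[P](C)(C)C)<-[P](C)(C)C>>[Cu:4]([CH2:3][CH2:1]Cn1cnc2c(cc(cc12)S(=O)(=O)c1c(SC)sc(c1)/C(=N/[H])N)Br)(<-[P](C)(C)C)<-[P](C)(C)C`.

B: As drawn, C1-H4 forms while Cu4-H4 and Cu4-C1 break.

A: What sits on the metal at the start, and what does the alkene carry?

B: Cu4 holds the hydride H4 and, side-on, the alkene C1-C3. The ligands of Cu4 at the start include two trimethylphosphine ligands. C3 is the end carbon of that alkene and carries only hydrogens. C1 carries one hydrogen and a methylene group, and the methylene joins through nitrogen to a fused aromatic ring system. That ring system bears a bromine and a sulfone, and the sulfone leads on to a sulfur-containing aromatic ring with a methylthio group and an amidine.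

A: Give me the event in one line.

B: As drawn, the step is an insertion of an alkene into a copper-hydrogen bond that leaves copper on the end carbon.

A: Which carbon takes H4, and did the calculation pick that carbon by itself?

B: The drawing set the direction of addition, the calculation did not find it, and the direction that puts Cu4 on C1 is not covered here.

A: What were the tools?

B: Geometries and energies stem from the neural network potential OrbMol v2; the potential was trained to reproduce ωB97M-V/def2-TZVPD, and a small network, taught at that level on copper hydride insertions that leave copper on the inner carbon and on like steps at other metals, but on none that leave copper on the end carbon, corrected both geometries and energies.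

A: Which spin state did you use?

B: The complex was taken as a singlet throughout.

A: Walk me along the shape, then. What about the metal and its hydride?

B: Cu4-H4 is 1.58 Å at the outset and 1.60 Å at the top. Cu4-C1 is 2.15 Å at the outset and 2.10 Å at the top.

A: And the alkene, with the carbon that takes the hydrogen?

B: C1-C3 is 1.36 Å at the outset and 1.42 Å at the top. At the top C1-H4 stands at 1.67 Å.

A: What does the finish look like?

B: In the drawing, Cu4 sits on C3, the former H4 sits on C1, C1-C3 is a single bond, and both phosphines stay on Cu4. No bond lengths are quoted for the end, as too few were checked.

A: Now the energies, please.

B: Gas-phase electronic energy is meant, counted from the starting form. This step has an activation barrier of 6.9 kcal/mol.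

The barrier comes from one starting conformer.

A: And the overall energy change?

B: The second minimum sits 29.3 kcal/mol below the first, and that leaves 36.2 kcal/mol for the reverse step.

A: Is zero-point energy in those values?

B: Zero-point energy is left out of the electronic energies, while a hydrogen moves in this step.

A: Was the rest of the cycle computed?

B: Only this one step of the cycle was computed.

A: Were other groups on the molecule tried, the amidine for one?

B: No other reactive group of the molecule was examined.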